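What does the step `[BH3-:3][NH3+:5].C[Si](C)(C)C[C:6](C)=[O:2]>>[BH2:3][NH2:5].C[Si](C)(C)C[C@@H:6](C)[OH:2]` do to its bonds, and what barrier does the calculation give it? On the left, the boron atom B3 of `[BH3-:3][NH3+:5]` carries three hydrogens, H3 among them, and a formal negative charge; its neighbour N5 carries three hydrogens, H5 among them, and a formal positive charge. B3 and N5 are joined to each other and to no other heavy atom. The second molecule, `C[C:6](=[O:2])C[Si](C)(C)C`, is a ketone: its carbonyl carbon C6 bears a double bond to O2, a methyl group and a methylene group, and that methylene group is attached to a silicon atom with three methyl groups of its own. O2 is bonded to C6 alone. The step drawn here, read from left to right, is a transfer of two hydrogens from an amine borane to a carbonyl group. The two hydrogens concerned are H3, on boron, and H5, on nitrogen. The B3-H3 bond breaks, and the H3-C6 bond forms. The H5-N5 bond breaks, and the H5-O2 bond forms. C6-O2 drops to a single bond. Between B3 and N5 the drawn structures show a single bond on both sides of the arrow. The methyl group on C6, the methylene group and the silicon group keep their bonds as drawn. In the products, C6 is a stereocentre bearing the former H3, the hydroxyl oxygen O2, the methyl group and the methylene group, with its configuration drawn as `C[C@@H](O)C[Si](C)(C)C`. B3 and N5 each bear two hydrogens in `BN`, and neither atom carries a formal charge. The geometries come from B3LYP-D3(BJ)/def2-SVP; the barriers, electronic energies in the gas phase, count from the separated molecules. From M06-2X/def2-TZVP to ωB97M-V/def2-TZVP this step's barrier goes from 7.2 kcal/mol to 9.3 kcal/mol: by +2.1 kcal/mol. For that change the class's median is +2.1 kcal/mol over 41 steps computed alike; eight of ten lie between +1.7 kcal/mol and +2.3 kcal/mol; this step lies inside that span. What to allow for on a next step of this class computed alike: 0.4 kcal/mol around the barrier at M06-2X/def2-TZVP with the class's median added, as in eight of ten or more of these steps. On this step itself 7.2 kcal/mol with the median added gives 9.3 kcal/mol, 0.0 kcal/mol from the 9.3 kcal/mol at ωB97M-V/def2-TZVP: within that allowance; with nothing added the two barriers lie 2.1 kcal/mol apart; this step is one of the 41 steps counted.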